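As drawn in `[H]/[N:2]=[C:9](\C)C(C)C.[H]/N=[CH:1]/[NH2:5]>>CC(C)[CH:9](C)[NH2:2].N=[C:1]=[NH:5]`, C9 of the reacting carbon-nitrogen double bond carries a methyl group and an isopropyl group, while C1 carries H1, an imino nitrogen and the amino nitrogen N5. In this step a carbon-hydrogen bond forms, a hydrogen-nitrogen bond forms, a carbon-hydrogen bond breaks, a hydrogen-nitrogen bond breaks, a carbon-nitrogen single bond becomes a double bond and a carbon-nitrogen double bond becomes a single bond; the steps of its class, steps that start from two molecules, taken from a public data set and computed anew, all share this pattern of bonds between the same elements. For the class it counts which bonds change and which of them share an atom, nothing else in the molecules; no member has more than 9 non-hydrogen atoms.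

One partner, `[H]/[N:2]=[C:9](\C)C(C)C`, is an imine: C9 is double-bonded to N2, and N2 bears a single hydrogen. The other partner, `[H]/N=[CH:1]/[NH2:5]`, is formamidine, whose one carbon is C1 and whose amino nitrogen N5 bears H5 and one further hydrogen. Two hydrogens change partner between the molecules. C1-H1 breaks and the new bond C9-H1 forms; N5-H5 breaks and the new bond N2-H5 forms. In the same step C9-N2 drops to a single bond and N5-C1 rises to a double bond. At the saddle point the six reacting atoms form a ring. New in the primary amine `CC(C)[CH:9](C)[NH2:2]` are the hydrogen on C9, now a saturated carbon, and the second hydrogen on N2, now an amino nitrogen. New in the carbodiimide `N=[C:1]=[NH:5]` is the second double bond at C1, which now bears two double bonds to nitrogen, with one hydrogen on each nitrogen.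

Counted from the separated molecules: electronic energies, gas phase, geometries from B3LYP-D3(BJ)/def2-SVP throughout. At B3LYP-D3(BJ)/def2-SVP this step's barrier is 34.2 kcal/mol, at ωB97M-V/def2-TZVP 45.4 kcal/mol: a move by +11.2 kcal/mol. For that change the class's median is +10.6 kcal/mol over 33 steps computed alike; eight of ten lie between +10.0 kcal/mol and +12.0 kcal/mol; this step lies inside that span. For a next step computed alike expect the barrier at ωB97M-V/def2-TZVP within 1.4 kcal/mol of its barrier at B3LYP-D3(BJ)/def2-SVP plus the class's median: of the steps counted, eight of ten or more bear that out. This step's own barriers, 34.2 kcal/mol at B3LYP-D3(BJ)/def2-SVP and 45.4 kcal/mol at ωB97M-V/def2-TZVP, differ by 11.2 kcal/mol; the class's median added gives a sum of 44.8 kcal/mol, 0.6 kcal/mol away: within the allowance. The 33 steps counted include this step.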